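A: The ring of atoms in which the bonds change belongs to this step, `Cl[C:8]([CH2:1][CH2:9][CH:6]=[CH2:3])=[CH2:4]>>Cl[C:8](=[CH2:1])[CH2:4][CH2:3][CH:6]=[CH2:9]`: six atoms at the saddle point, running C4, C8, C1, C9, C6, C3 and back to C4, in a chair.

B: Read me the left side. What is bonded to what?

A: A chain of six carbons. C4 is a methylene end, double-bonded to C8. C8 carries the chlorine and is joined to C1. C1 is joined to C9, C9 to C6, and C6 is double-bonded to the other methylene end, C3.

B: Two double bonds, then, with two methylene groups in the middle of the chain. Which single bond goes?

A: C9-C1 breaks, the bond between those two methylene groups. C3-C4 forms, and it joins the two ends of the chain.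

B: And where does that leave the double bonds?

A: C1-C8 rises to a double bond and C6-C9 rises to a double bond. C8-C4 drops to a single bond and C3-C6 drops to a single bond.

B: How many bonds is that in all?

A: One forms, one breaks, and four change their order.

B: Now the right side, read the same way.

A: C1 is the methylene end on C8, and C8 still carries the chlorine. C8 is joined to C4, C4 to C3, C3 to C6, and C6 is double-bonded to C9, which is now a methylene end.

B: What about the two inner atoms, C8 and C6?

A: Each keeps its three neighbours on both sides. C8 is double-bonded to C4 on the left and to C1 on the right. C6 is double-bonded to C3 on the left and to C9 on the right.

B: Is the product a different compound?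

A: Stripped of labels, both sides are `C=CCCC(=C)Cl`. The step is a Cope rearrangement.

B: How high is the climb through that chair?

A: Each number in a solvent rests on single points at the gas-phase geometries, in electronic energy at B3LYP-D3(BJ)/def2-SVP, and is set against the gas phase; the barrier is counted from the minimum at the reactant end of the path; up to 0.5 kcal/mol counts as about the same.

B: For this rearrangement the calculation finds a barrier of 31.2 kcal/mol in the gas phase.

A: In acetonitrile the conductor-like model raises the barrier by 0.1 kcal/mol and SMD lowers it by 0.8 kcal/mol: the first counts as about the same as in the gas phase.

B: In toluene the conductor-like model raises the barrier by 0.1 kcal/mol and SMD lowers it by 0.8 kcal/mol: the first counts as about the same as in the gas phase.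

A: In the conductor-like model the barrier comes out about the same in acetonitrile and in toluene: 0.0 kcal/mol apart.

B: By charge is meant the IAO charge.

A: The labelled atoms are the six chain carbons C1, C3, C4, C6, C8 and C9, and at them C3-C4 forms, C9-C1 breaks, C6-C9 and C1-C8 rise to double bonds, and C3-C6 and C8-C4 drop to single bonds.

B: Signs aside, the labelled atoms bear about as much charge at the transition state as at the reactant end of the path.

A: Of every 100 steps computed alike whose labelled atoms bear about as much charge, signs aside, at the transition state, acetonitrile in the conductor-like model lowers the barrier in 51, leaves it about the same in 33 and raises it in 16: this step is one of the 33 with about the same barrier; in SMD acetonitrile lowers this step's barrier.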